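`Clc1ccccc1C[S@@H+:3][SiH2-:5]>>Clc1ccccc1C[S:3][SiH3:5]`

`Fc1ccc(C[S@H+:3][SiH2-:5])cc1>>Fc1ccc(C[S:3][SiH3:5])cc1`

The two reactions shown share their class: either one, taken from left to right as drawn, is a shift of a hydrogen from sulfur to silicon in the Lewis adduct of a silylene with a single thiol molecule, the second half of the insertion into the S-H bond, computed in the gas phase.

Same core in both reactions: a benzene ring carries a methylene carbon, and that carbon is bonded to S3. Left-hand side, for each: S3 has a formal positive charge and is bonded to the methylene carbon, to H3 and to Si5, which has a formal negative charge and two unnamed hydrogens. Right-hand side, for each: a neutral molecule with no formal charges, S3 bonded to the methylene carbon and to Si5, and H3 as the third hydrogen on Si5. So the new bond on the right is Si5-H3, and S3-H3 is gone. The changed group is the halogen on the ring. In the 2-chlorophenyl member, chlorine stands on the ring carbon next to the one bearing the methylene carbon. In the 4-fluorophenyl member, fluorine stands on the ring carbon opposite that one. On both sides of each reaction the halogen is further off from the atoms whose bonds change, on neither S3, Si5 nor a neighbour of theirs: three atoms lie between chlorine and S3, five between fluorine and S3.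

One definition serves both members: right-hand side less left-hand side, taken between the reactant and the product, each at its lowest located minimum; a difference of 1.0 kcal/mol or less is too close to call; above that, the lower reaction energy is the more negative or less positive one; neither the kind of energy nor the medium changes: each number is an electronic reaction energy in the gas phase; structures are not part of the comparison: reactants and products are those optimised at B3LYP-D3(BJ)/def2-SVP for both levels.

Taken at B3LYP-D3(BJ)/def2-SVP, the reaction energy is -42.3 kcal/mol in the 2-chlorophenyl member's case and -43.7 kcal/mol in the 4-fluorophenyl member's: a difference of 1.4 kcal/mol, and the 4-fluorophenyl member lies lower.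

At ωB97M-V/def2-TZVP the 2-chlorophenyl member shows a reaction energy of -43.8 kcal/mol, the 4-fluorophenyl member one of -45.6 kcal/mol; the difference comes to 1.8 kcal/mol, and the lower value belongs to the 4-fluorophenyl member.

Run the 4-fluorophenyl member's reaction forwards and the 2-chlorophenyl member's backwards, on paper: the energy of that exchange is the 4-fluorophenyl member's reaction energy less the 2-chlorophenyl member's.

From B3LYP-D3(BJ)/def2-SVP to ωB97M-V/def2-TZVP, -1.5 kcal/mol is the shift of the 2-chlorophenyl member's reaction energy and -1.9 kcal/mol that of the 4-fluorophenyl member's; that takes the difference from -1.4 kcal/mol to -1.8 kcal/mol: a change of 0.4 kcal/mol.

The count for this class covers 123 pairs built from 117 reactions: the median shift of a reaction energy is 1.4 kcal/mol in size, the median change of a difference 0.4 kcal/mol; eight in ten differences change by 0.7 kcal/mol or less; of 60 pairs with a lower member at B3LYP-D3(BJ)/def2-SVP, that member is still the lower at ωB97M-V/def2-TZVP in 49, the other one in none, and the call is too close in 11; this pair is one of the pairs counted for the class.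

On a further pair from this class, take the difference at ωB97M-V/def2-TZVP to be its value at B3LYP-D3(BJ)/def2-SVP: within 0.7 kcal/mol of that value eight times out of ten; in 49 of the 60 ranked pairs the lower member stays the same; a difference changes by 0.4 kcal/mol in the median, a reaction energy on its own shifts by 1.4 kcal/mol: at least twice as much; agreement between the two settings is counted; the accuracy of either level is a separate matter.

Carried over unchanged, this pair's difference would be off by 0.4 kcal/mol, within the 0.7 kcal/mol allowed; the 4-fluorophenyl member stays the lower member, at B3LYP-D3(BJ)/def2-SVP and at ωB97M-V/def2-TZVP.

How often such an estimate holds was counted on some computed cases of the class; for further cases it may hold less often.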